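How high is the barrier for `FC(F)(F)c1ccc([C:2](/[CH:5]=[CH:7]\[CH3:9])=[O:4])cc1>>FC(F)(F)c1ccc(/[C:2](=[CH:5]/[CH:7]=[CH2:9])[OH:4])cc1`, and how much does that number depend on the level of theory?

Start with the bonds: H9-O4 has to form and H9-C9 has to break. Everything else in the step can be read along the chain of atoms from C9 to O4. C9-C7 rises to a double bond, C7-C5 drops to a single bond, C5-C2 rises to a double bond, and C2-O4 drops to a single bond. The ring that carries the trifluoromethyl group stands on C2 on both sides of the arrow. The step drawn here, read from left to right, is a [1,5] sigmatropic shift of hydrogen from a methyl group, cis to the carbonyl group, to the oxygen of an enone or enal, giving a dienol.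

Now to your question. The saddle point and the minima on both sides were optimised at B3LYP-D3(BJ)/def2-SVP, and every other level in this answer is a single point on those geometries. Two things are open. How far does the barrier differ from one level to the next? And what happens to the reaction energy? The setting, unless another is named: electronic energy, B3LYP-D3(BJ)/def2-SVP, the gas phase, with a barrier measured from the reactant at its lowest located minimum.

Take the differences before the barriers themselves. Begin with the two single points that change the basis set alone. For the first of them, from B3LYP-D3(BJ)/def2-SVP to B3LYP-D3(BJ)/6-31G(d)//B3LYP-D3(BJ)/def2-SVP the barrier, counted from the reactant at its lowest located minimum, rises by 3.7 kcal/mol; both barriers are in electronic energy in the gas phase. For the second, from B3LYP-D3(BJ)/def2-SVP to B3LYP-D3(BJ)/def2-TZVP//B3LYP-D3(BJ)/def2-SVP the barrier, counted from the reactant at its lowest located minimum, rises by 1.1 kcal/mol; both barriers are in electronic energy in the gas phase.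

The third single point keeps the basis set of the geometry's level and changes the density functional. In that case, from B3LYP-D3(BJ)/def2-SVP to ωB97X-D/def2-SVP//B3LYP-D3(BJ)/def2-SVP the barrier, counted from the reactant at its lowest located minimum, rises by 2.4 kcal/mol; both barriers are in electronic energy in the gas phase. The fourth changes density functional and basis set alike. There, from B3LYP-D3(BJ)/def2-SVP to ωB97M-V/def2-TZVP//B3LYP-D3(BJ)/def2-SVP the barrier, counted from the reactant at its lowest located minimum, rises by 3.0 kcal/mol; both barriers are in electronic energy in the gas phase.

Now the barriers, in the same order. The saddle point as found has a barrier that comes to 27.1 kcal/mol in electronic energy above the reactant at its lowest located minimum at B3LYP-D3(BJ)/def2-SVP in the gas phase. The first single point gives a barrier that comes to 30.8 kcal/mol in electronic energy above the reactant at its lowest located minimum at B3LYP-D3(BJ)/6-31G(d)//B3LYP-D3(BJ)/def2-SVP in the gas phase. The second gives a barrier that comes to 28.2 kcal/mol in electronic energy above the reactant at its lowest located minimum at B3LYP-D3(BJ)/def2-TZVP//B3LYP-D3(BJ)/def2-SVP in the gas phase. The third gives a barrier that comes to 29.5 kcal/mol in electronic energy above the reactant at its lowest located minimum at ωB97X-D/def2-SVP//B3LYP-D3(BJ)/def2-SVP in the gas phase. The fourth gives a barrier that comes to 30.1 kcal/mol in electronic energy above the reactant at its lowest located minimum at ωB97M-V/def2-TZVP//B3LYP-D3(BJ)/def2-SVP in the gas phase.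

That leaves the other end of the path, where the former H9 sits on O4 in the dienol. The optimised structures themselves give a 9.2 kcal/mol reaction energy in electronic energy between the reactant and the product, each at its lowest located minimum at B3LYP-D3(BJ)/def2-SVP in the gas phase. The first two single points, in the same order as before, give a 13.8 kcal/mol reaction energy in electronic energy between the reactant and the product, each at its lowest located minimum at B3LYP-D3(BJ)/6-31G(d)//B3LYP-D3(BJ)/def2-SVP in the gas phase and an 8.0 kcal/mol reaction energy in electronic energy between the reactant and the product, each at its lowest located minimum at B3LYP-D3(BJ)/def2-TZVP//B3LYP-D3(BJ)/def2-SVP in the gas phase. The remaining two give a 10.7 kcal/mol reaction energy in electronic energy between the reactant and the product, each at its lowest located minimum at ωB97X-D/def2-SVP//B3LYP-D3(BJ)/def2-SVP in the gas phase and a 9.2 kcal/mol reaction energy in electronic energy between the reactant and the product, each at its lowest located minimum at ωB97M-V/def2-TZVP//B3LYP-D3(BJ)/def2-SVP in the gas phase.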